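`CC(=O)[N-:4]/[N+:5](C)=[N:1]/C.CO[C:6](C)=[CH2:3]>>CO[C@@:6]1(C)[N:4](C(C)=O)[N:5](C)[N:1](C)[CH2:3]1`

`CC(=O)[N-:4]/[N+:5](C)=[N:1]/C.C[C:6](CC#N)=[CH2:3]>>CC(=O)[N:4]1[N:5](C)[N:1](C)[CH2:3][C@:6]1(C)CC#N`

The pair shown is made of two reactions of a single class: from left to right as drawn, a 1,3-dipolar cycloaddition of an azimine to an alkene each time.

The single change between the two structures is the group on C6: a methoxy group in the methoxy member, a cyanomethyl group in the cyanomethyl member. The left-hand side of each reaction holds two molecules. One is the same azimine in both members, with three nitrogens in a row, N4, N5 and N1: N4 carries an acetyl group and a formal negative charge, N5 a methyl group and a formal positive charge, and N1 a methyl group. The other is an alkene whose methylene end, C3, is double-bonded to C6, which also bears a methyl group. The right-hand side holds one molecule, a ring of five atoms: C3, C6, N4, N5 and N1. It has two bonds that the left-hand side lacks, N1-C3 and N4-C6. N1-N5 and C3-C6 each drop to a single bond, and the formal charges are gone. The changed group stands on C6 on both sides, an atom whose bonds change: an alkene carbon on the left, a ring carbon bonded to N4 on the right. In the methoxy member, oxygen is attached directly to C6. In the cyanomethyl member, a methylene carbon is attached to C6, and the cyano group is attached to that methylene carbon.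

What is compared throughout is the electronic reaction energy at B3LYP-D3(BJ)/def2-SVP; right-hand side less left-hand side, taken between the separate, relaxed molecules of the two sides: that is either member's reaction energy; lower means further towards the negative; at 1.0 kcal/mol or less apart, two reaction energies are too close to call; the four numbers rest on the structures optimised in the gas phase.

The reaction energies in the gas phase are -43.9 kcal/mol (the methoxy member) and -44.9 kcal/mol (the cyanomethyl member); the two differ by 1.0 kcal/mol: too close to call.

Taken in a conductor-like polarizable continuum model of toluene, the reaction energy is -40.2 kcal/mol in the methoxy member's case and -41.4 kcal/mol in the cyanomethyl member's; the difference comes to 1.2 kcal/mol, and the lower value belongs to the cyanomethyl member.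

Subtracting the methoxy member's reaction energy from the cyanomethyl member's gives the energy of a formal exchange: the cyanomethyl member's reaction forwards, the methoxy member's backwards.

As the medium changes, the methoxy member's reaction energy shifts by +3.7 kcal/mol, the cyanomethyl member's by +3.5 kcal/mol; the difference was -1.0 kcal/mol and becomes -1.2 kcal/mol: a change of 0.2 kcal/mol.

From 214 reactions of this class 289 pairs were formed and counted: the median shift of a reaction energy is 3.3 kcal/mol in size, the median change of a difference 0.5 kcal/mol; eight in ten differences change by 0.9 kcal/mol or less; for the 224 pairs that can be ranked in the gas phase, the ranking in the conductor-like model of toluene is the same in 207, reversed in none and too close to call in 17; this pair was itself counted.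

In the case of one more pair from this class, take the difference in the conductor-like model of toluene to be its value in the gas phase: within 0.9 kcal/mol of that value eight times out of ten; of the 224 ranked pairs the ranking survives in 207; one reaction energy alone shifts by 3.3 kcal/mol in the median, at least double the 0.5 kcal/mol of a difference; agreement between the two settings is counted; the accuracy of the continuum model is a separate matter.

Held against that rule, this pair's difference changes by 0.2 kcal/mol, within the rule's 0.9 kcal/mol; no ranking can be given in the gas phase; in the conductor-like model of toluene the cyanomethyl member is the lower.

How often such an estimate holds was counted on some computed cases of the class; for further cases it may hold less often.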